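Start with what sits next to the reacting atoms of this step, as drawn: `O=c1o[cH:4][cH:8][cH:5][cH:3]1.O=C[C:1](F)=[CH2:9]>>O=C[C@@:1]1(F)[C@H:3]2C(=O)O[C@H:4]([CH:8]=[CH:5]2)[CH2:9]1`. As drawn, from left to right, this step is a Diels-Alder reaction of a 2-pyrone with an alkene. What flanks the reacting carbons on the left-hand molecule? The pyrone `O=c1[cH:3][cH:5][cH:8][cH:4]o1` is a ring of carbons and an oxygen, with a carbonyl group in the ring. C3 is bonded to that ring carbonyl carbon, C4 is bonded to the ring oxygen, and each carries one hydrogen. And the partner? The alkene `[CH2:9]=[C:1](F)C=O` has a double bond between C1 and C9: C1 bears a fluorine and a formyl group, and C9 is a methylene end. What do you find new on the product side? Two bonds form: C3-C1 and C4-C9. Which bonds are gone? None breaks outright. C1-C9, C3-C5 and C8-C4 each drop to a single bond, and C5-C8 rises to a double bond. You end with the bicyclic product `O=C[C@:1]1(F)[CH2:9][C@H:4]2[CH:8]=[CH:5][C@@H:3]1C(=O)O2`, in which C3 and C4 are bridgeheads joined by three two-atom bridges: the ring carbonyl carbon with the ring oxygen, C5 with C8, and C1 with C9. The two levels differ in how the energy is computed, not in the structures: the geometries are those of B3LYP-D3(BJ)/def2-SVP; the energies are electronic, in the gas phase; each reaction energy is taken between the separate, relaxed molecules of the two sides. From B3LYP-D3(BJ)/def2-SVP to B3LYP-D3(BJ)/def2-TZVP this step's reaction energy goes from -23.9 kcal/mol to -17.4 kcal/mol; the shift is +6.5 kcal/mol. Within the class, over 317 counted steps, the shift has a median of +7.0 kcal/mol, eight of ten from +6.2 kcal/mol to +8.4 kcal/mol; this step, one of those counted, lies inside that span. For a further step in this class, add 7.0 kcal/mol to its reaction energy at B3LYP-D3(BJ)/def2-SVP to estimate the one at B3LYP-D3(BJ)/def2-TZVP, allowing 1.4 kcal/mol (how far that span reaches from its median); that margin is on the change of level alone. Applied to this step, the rule turns -23.9 kcal/mol into -16.9 kcal/mol (plus 7.0 kcal/mol); the value computed at B3LYP-D3(BJ)/def2-TZVP is -17.4 kcal/mol, 0.5 kcal/mol away, inside the margin. For steps of this kind the more reliable ωB97M-V/def2-TZVP puts the reaction energy about 12 kcal/mol lower than B3LYP-D3(BJ)/def2-TZVP does, which would make it about -29 kcal/mol for this step.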